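A: Start with what is drawn: `C/[CH:6]=[CH:3]/[CH2:5][CH2:1]/[CH:8]=[CH:7]/c1ccc(F)cc1`. A methyl group sits on C6, and a para-fluorophenyl group sits on C7, at the two ends of the reacting stretch.

B: And between those ends?

A: C6 is double-bonded to C3, and C7 is double-bonded to C8. C3 is joined to the methylene carbon C5, C8 is joined to the methylene carbon C1, and C5 and C1 are bonded to each other.

B: Two double bonds, then, with that central bond between them. Which atoms can reach each other?

A: The two substituted ends, C6 and C7. The six reacting atoms form a ring. The step as drawn is `C/[CH:6]=[CH:3]/[CH2:5][CH2:1]/[CH:8]=[CH:7]/c1ccc(F)cc1>>C[C@H:6]([CH:3]=[CH2:5])[C@@H:7](c1ccc(F)cc1)[CH:8]=[CH2:1]`. C6-C7 forms. C5-C1 breaks. C3-C5 rises to a double bond, C1-C8 rises to a double bond, C6-C3 drops to a single bond, and C8-C7 drops to a single bond. In the product drawing, C5 and C1 are the methylene ends of two vinyl groups, one on C6 and one on C7.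

B: Where is the fork, if the bonds are the same on both routes?

A: The paths go by the names chair and boat. At the saddle point of the chair path, the six atoms of the ring lie roughly as in the chair form of cyclohexane. On the boat path they lie roughly as in its boat form. The chair path ends at `[CH2:1]=[CH:8][C@H:7](c1ccc(F)cc1)[C@@H:6](C)[CH:3]=[CH2:5]`, and the boat path ends at `[CH2:5]=[CH:3][C@@H:6](C)[C@H:7]([CH:8]=[CH2:1])c1ccc(F)cc1`. The two product drawings have the same connectivity and differ in configuration at C6.

B: What would one expect from the structures alone, before any energy?

A: The forecaster pictured the two allyl fragments as staggered in the chair. It pictured them as eclipsed in the boat. The forecaster reasoned that the trans double bonds would let the methyl and aryl groups take pseudo-equatorial positions in either shape. It reasoned that the boat would gain no ground from its substituents. The aryl group on C7 should add a little to the penalty of the boat. The methyl group should be roughly neutral, and the fluorine should leave the gap unchanged. The forecaster expected that the chair path would have the lower barrier, and it expected a margin slightly enlarged by the aryl group. Unless something else is named, barriers are counted from the reactant at its lowest located minimum and given in electronic energy, in the gas phase, at ωB97M-V/def2-TZVP//B3LYP-D3(BJ)/def2-SVP. On direction, the blind forecast that the chair path would have the lower barrier holds: the barrier in electronic energy above the reactant at its lowest located minimum at ωB97M-V/def2-TZVP//B3LYP-D3(BJ)/def2-SVP in the gas phase on the boat path, 47.7 kcal/mol, is higher than that on the chair path, 39.4 kcal/mol. The blind forecast of 6.0 kcal/mol for the gap by which the chair path would lie below the other, both barriers taken in electronic energy above the reactant at its lowest located minimum at ωB97M-V/def2-TZVP//B3LYP-D3(BJ)/def2-SVP in the gas phase, came out 2.3 kcal/mol too small.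

B: And the two paths side by side?

A: The chair path is favoured over the boat path, of the paths computed, and the barrier in electronic energy above the reactant at its lowest located minimum at ωB97M-V/def2-TZVP//B3LYP-D3(BJ)/def2-SVP in the gas phase of the boat path lies 8.3 kcal/mol above that of the chair path.

B: Do the two products stand apart in energy too?

A: The reaction energy in electronic energy between the reactant and the product, each at its lowest located minimum at ωB97M-V/def2-TZVP//B3LYP-D3(BJ)/def2-SVP in the gas phase on the chair path, 4.8 kcal/mol, and that on the boat path, 5.0 kcal/mol, are about the same.

B: Then to the saddle points themselves. Where do they sit along the path, and how have the bonds moved?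

A: Bond orders are Wiberg bond orders in the IAO basis and charges are IAO charges, at B3LYP-D3(BJ)/def2-SVP. The transition state is central in both paths. In the calculation, the two paths are about the same in the mean share of their change in bond order that the two forming and breaking bonds have made, the charge on C6, the charge on C5, the charge on C1 and the charge on C7, all at the transition state.

B: And what parts the two saddle points?

A: One quantity in the calculation does: the synchronicity at the chair transition state, 0.82, is larger than that at the boat transition state, 0.66.

B: Within the boat saddle point, how do the forming bond and the breaking bond compare?

A: At the boat transition state, C6-C7 is less advanced than C5-C1.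

B: Last question: what does the level used for the geometries give for the two barriers?

A: The barrier in electronic energy above the reactant at its lowest located minimum at B3LYP-D3(BJ)/def2-SVP in the gas phase on the chair path, 34.0 kcal/mol, is lower than that on the boat path, 39.7 kcal/mol.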